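Bonds to make and break in `CC(=O)OCc1cc[c:1]([N+:8]#[C-:3])cc1>>CC(=O)OCc1cc[c:1]([C:3]#[N:8])cc1`: C1-C3 forms, C1-N8 breaks. That is the whole list for this step, one bond formed and one broken. Now a slow reading of the drawing. On the left, the benzene ring carries an isocyano group, joined through its nitrogen N8, and the terminal atom of that group is C3. On the right, the ring carries a cyano group, joined through its carbon C3, and the terminal atom is N8. So the reactant is an isocyanide, the product is a nitrile, and the two are isomers: same atoms, one connection moved.

Ring carbon C1 is the atom that changes partner. Its two ring neighbours stay as they are. C3 has one neighbour in the reactant, N8, and two in the product, N8 and C1. N8 has two neighbours in the reactant, C1 and C3, and one in the product, C3. The formal charges go with that: the drawn reactant has plus on N8 and minus on C3, and the drawn product has neither. Atoms C3 and N8 are joined by a triple bond on both sides.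

Now the other end of the molecule. Para to C1, the ring bears a methylene, which is joined through an oxygen to an acetyl group. That acetate ester is drawn identically on both sides, and none of its bonds changes. The benzene ring keeps its six carbons on both sides as well.

Everything to ask about sits at C1, C3 and N8. How high is the barrier for this swap at C1?

Each number in a solvent rests on single points at the gas-phase geometries, in electronic energy at B3LYP-D3(BJ)/def2-SVP, and is set against the gas phase; the barrier is counted from the minimum at the reactant end of the path; up to 0.5 kcal/mol counts as about the same. For this step the calculation finds a barrier of 42.2 kcal/mol in the gas phase. The step runs from the isocyanide `[C-:3]#[N+:8][c:1]1ccc(COC(C)=O)cc1` to the nitrile `CC(=O)OCc1cc[c:1]([C:3]#[N:8])cc1`. In the conductor-like model acetonitrile raises the barrier by 0.3 kcal/mol and toluene raises it by 0.2 kcal/mol: both count as about the same as in the gas phase. In SMD acetonitrile lowers the barrier by 0.5 kcal/mol and toluene lowers it by 0.3 kcal/mol: both count as about the same as in the gas phase. The two continuum models part most for acetonitrile: SMD gives a barrier 0.8 kcal/mol lower than the conductor-like model. The charges are IAO charges. The labelled atoms are C1, the ring carbon para to the methylene, C3, the carbon of the isocyano group, and N8, the nitrogen of that group; at them C1-C3 forms and C1-N8 breaks. The labelled atoms bear about as much charge, whatever its sign, at the transition state as at the reactant end of the path. Take 100 steps computed alike whose labelled atoms bear about as much charge, signs aside, at the transition state: acetonitrile in the conductor-like model lowers the barrier in 51 of them, leaves it about the same in 33 and raises it in 16; this step is among the 33 with about the same barrier; in SMD acetonitrile leaves this step's barrier about the same.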